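We begin with the ring of atoms in which the bonds change, and we put the step on the board: `COC(=O)C[N:5]=[N+:8]=[N-:7].C[N:9]=[C:6]=O>>COC(=O)C[n:5]1[n:8][n:7][n:9](C)[c:6]1=O`. Reading the left side, N5 carries the methylene group that leads to the ester, N8 in the middle of the chain bears the formal positive charge, and N7 at its end bears the formal negative one. In the partner, N9 carries the methyl group, and C6 stands between N9 and the oxygen. On the right side two new bonds stand, N5-C6 and N7-N9. At the saddle point the reacting atoms form a ring of five atoms: N5, N8, N7, N9 and C6. The step drawn here, read from left to right, is a 1,3-dipolar cycloaddition of an organic azide to an isocyanate.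

We optimise the saddle point and the minima on both sides at B3LYP-D3(BJ)/def2-SVP in the gas phase, and every other level on our board is a single point on those geometries. Two questions stand open. How high is the barrier at the geometry's own level? And how far does the number differ from level to level for this one saddle point?

For the board we agree on one convention: unless the sentence names something else, read every energy as electronic energy at B3LYP-D3(BJ)/def2-SVP in the gas phase and every barrier as measured from the separated molecules. The step as optimised has a barrier that comes to 19.1 kcal/mol above the separated molecules, in electronic energy at B3LYP-D3(BJ)/def2-SVP in the gas phase. With the dispersion term left off, the calculation on those geometries gives a barrier that comes to 24.1 kcal/mol above the separated molecules, in electronic energy at B3LYP/def2-SVP//B3LYP-D3(BJ)/def2-SVP in the gas phase. Next we restore the dispersion term and exchange the basis set, which brings us to a barrier that comes to 19.4 kcal/mol above the separated molecules, in electronic energy at B3LYP-D3(BJ)/6-31G(d)//B3LYP-D3(BJ)/def2-SVP in the gas phase. A second exchange of basis set yields a barrier that comes to 24.0 kcal/mol above the separated molecules, in electronic energy at B3LYP-D3(BJ)/def2-TZVP//B3LYP-D3(BJ)/def2-SVP in the gas phase.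

Now the other end of the path, the right side of the drawing against the left, taken in the same order of levels. The calculation starts from a -33.2 kcal/mol reaction energy between the separate, relaxed molecules of the two sides, in electronic energy at B3LYP-D3(BJ)/def2-SVP in the gas phase. With the dispersion term left off again, we write down a -27.8 kcal/mol reaction energy between the separate, relaxed molecules of the two sides, in electronic energy at B3LYP/def2-SVP//B3LYP-D3(BJ)/def2-SVP in the gas phase. The first exchange of basis set brings a -32.9 kcal/mol reaction energy between the separate, relaxed molecules of the two sides, in electronic energy at B3LYP-D3(BJ)/6-31G(d)//B3LYP-D3(BJ)/def2-SVP in the gas phase. The second exchange brings a -25.3 kcal/mol reaction energy between the separate, relaxed molecules of the two sides, in electronic energy at B3LYP-D3(BJ)/def2-TZVP//B3LYP-D3(BJ)/def2-SVP in the gas phase.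

We return to the barriers and set each one beside the value at the geometry's own level, keeping the order we have used so far. At B3LYP-D3(BJ)/def2-SVP, in electronic energy, the D3(BJ) dispersion term lowers the barrier, counted from the separated molecules, by 5.0 kcal/mol. For the first exchange of basis set, from B3LYP-D3(BJ)/def2-SVP to B3LYP-D3(BJ)/6-31G(d)//B3LYP-D3(BJ)/def2-SVP the barrier, counted from the separated molecules, moves by 0.3 kcal/mol: the two values count as about the same; both barriers are in electronic energy in the gas phase. For the second exchange, from B3LYP-D3(BJ)/def2-SVP to B3LYP-D3(BJ)/def2-TZVP//B3LYP-D3(BJ)/def2-SVP the barrier, counted from the separated molecules, rises by 4.9 kcal/mol; both barriers are in electronic energy in the gas phase.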